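Begin at the reactant end of the path, before any bond has started to change: what lies in front of you? Two small molecules, and here is the whole step as drawn: `C[C:5](Cl)=[C:1]=O.CC[C:6](C)=[C:7]=O>>CC[C@:6]1(C)[C:1](=O)[C@@:5](C)(Cl)[C:7]1=O`. As drawn, from left to right, this step is a [2+2] cycloaddition of two ketenes to a cyclobutane-1,3-dione.

Take the left-hand partner, `C[C:5](Cl)=[C:1]=O`. What sits at its reacting atoms? C5 carries a methyl group and a chlorine atom and is doubly bonded to C1, and C1 is doubly bonded to an oxygen atom. Now look at the other partner, `CC[C:6](C)=[C:7]=O`. C6 carries a methyl group and an ethyl group and is doubly bonded to C7, and C7 is doubly bonded to an oxygen atom of its own. You can see that neither C5 nor C6 carries a hydrogen atom.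

Where does the path end? At `CC[C@:6]1(C)[C:1](=O)[C@@:5](C)(Cl)[C:7]1=O`. The drawn product is a ring of four carbon atoms. Walk around it by the labels and you meet C6, C1, C5 and C7, and then you are back at C6.

Which bonds must change to get you there? Read them off the labels, one at a time. C5-C7 forms: this new bond joins the carbon bearing chlorine and methyl to the carbonyl carbon of the other partner. C1-C6 forms: this new bond joins the carbonyl carbon of the chlorine-bearing partner to the carbon bearing methyl and ethyl. C5-C1 drops to a single bond, and C6-C7 drops to a single bond. Two bonds form, then, and each partner keeps all its atoms.

What do the ring atoms bear at the end? C1 and C7 each keep their doubly bonded oxygen atom, so the ring holds two carbonyl groups, separated by C5 on one side and by C6 on the other. C5 still holds its chlorine atom and its methyl group. C6 still holds its methyl group and its ethyl group. Each of these two carbons is now bonded to both carbonyl carbons. The two new bonds differ in what they carry: C5-C7 has the chlorine-bearing carbon at one end, and C1-C6 has the ethyl-bearing carbon at one end.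

Counted from the complex of the two partners, the energies are electronic, at B3LYP-D3(BJ)/def2-SVP in the gas phase; how far a bond has come is measured by the share made of its change in Wiberg bond order from end to end of the path. 22.6 kcal/mol is the barrier, -29.6 kcal/mol the reaction energy. The saddle point in numbers: C5-C7 1.86 Å (bond order 0.52) and C1-C6 2.89 Å (bond order 0.07). The 68 steps of its class, computed alike, have a median of 39% for how far the two forming bonds have come at the saddle point, and eight of ten lie between 29% and 47%; here it is 32% on the mean: this step lies inside that span. Halved at the median of their reaction energies, -27.8 kcal/mol, these steps show a median of 33% at the saddle points of the more downhill half and of 43% in the other half: in this class the bonds have come less far at the saddle points of the more downhill steps; this step is of the more downhill half. Beside two other classes computed alike, from the most downhill on, each with its median reaction energy and the median of how far the bonds have come at its saddle points: 120 steps of the kind an epoxidation of an alkene by a peracid (the Prilezhaev reaction): -52.6 kcal/mol, 28%; this step's own class, 68 steps: -27.8 kcal/mol, 39%; 58 steps of the kind a 1,5-electrocyclisation of a vinyldiazo compound to a 3H-pyrazole: -2.4 kcal/mol, 41%. Over the steps of this step's class the bond in C5-C7's place is the further along at the saddle point in 99 of every 100, the one in C1-C6's place in 1; in 0 the two are level or no call can be made; in this step C5-C7 is the further along. A next step of this step's class has 10 points to allow for around the class's median: eight of ten or more of its steps keep within that; less far the more downhill that next step is. At the more reliable ωB97M-V/def2-TZVP the median reaction energy for the 1,5-electrocyclisation of a vinyldiazo compound to a 3H-pyrazole would be about -9 kcal/mol in place of -2.4 kcal/mol.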